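How high is the barrier for this step, and what exactly does that number mean?

Let's begin with the drawing: `CC(=O)O/[CH:9]=[CH:5]\[CH:1]=[CH2:6].[CH2:7]=[CH2:2]>>CC(=O)O[C@@H:9]1[CH:5]=[CH:1][CH2:6][CH2:7][CH2:2]1`. On the left, the ester oxygen sits on C9, the end carbon of a chain of four that runs C9, C5, C1, C6. The other end, C6, is a plain methylene end, and C7 and C2 of ethylene carry hydrogens alone. Reading across to the right, C6-C7 forms and C9-C2 forms, while C1-C5 rises to a double bond. C5-C9, C6-C1 and C7-C2 each drop to a single bond. The product is a ring of six atoms, with the ester oxygen on a saturated ring carbon.

As drawn, from left to right, this step is a Diels-Alder reaction.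

What height should one look for before any calculation? The forecaster reasoned that the oxygen on C9 would make the step a bit easier. The forecaster thought that ethylene would be a sluggish partner because it has no activating group. It argued that the cis ester group would have to point inward and that this should raise the barrier somewhat. For the energy of the whole step, the forecaster judged that trading two pi bonds for two sigma bonds should set the scale. It reasoned that the ester group would give up a small amount of conjugation and that this should slightly reduce the driving force.

Now to the number, and first its terms: what follows is electronic energy at ωB97M-V/def2-TZVP on geometries from B3LYP-D3(BJ)/def2-SVP in the gas phase, with each barrier counted from the separated molecules, wherever nothing else is named. The calculation finds a barrier that comes to 24.8 kcal/mol in electronic energy above the separated molecules at ωB97M-V/def2-TZVP//B3LYP-D3(BJ)/def2-SVP in the gas phase. The blind forecast of 25.0 kcal/mol for the barrier in electronic energy above the separated molecules at ωB97M-V/def2-TZVP//B3LYP-D3(BJ)/def2-SVP in the gas phase came out 0.2 kcal/mol too high, which counts as a hit.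

Now hold the structures fixed and change only the level of theory. Keeping the structures of the saddle point and of the minima on both sides as B3LYP-D3(BJ)/def2-SVP gave them, the barrier in electronic energy above the separated molecules in the gas phase is 18.8 kcal/mol at B3LYP-D3(BJ)/def2-SVP, 22.4 kcal/mol at B3LYP-D3(BJ)/def2-TZVP, 20.2 kcal/mol at M06-2X/6-31G(d), 24.8 kcal/mol at ωB97X-D/6-311+G(d,p) and 24.8 kcal/mol at ωB97M-V/def2-TZVP. Set each of the others against the level that made the geometries. First, with B3LYP-D3(BJ)/def2-SVP as the reference, B3LYP-D3(BJ)/def2-TZVP//B3LYP-D3(BJ)/def2-SVP gives a barrier, counted from the separated molecules, that is 3.6 kcal/mol higher, in electronic energy in the gas phase. Next, with B3LYP-D3(BJ)/def2-SVP as the reference, M06-2X/6-31G(d)//B3LYP-D3(BJ)/def2-SVP gives a barrier, counted from the separated molecules, that is 1.4 kcal/mol higher, in electronic energy in the gas phase. Finally, with B3LYP-D3(BJ)/def2-SVP as the reference, ωB97X-D/6-311+G(d,p)//B3LYP-D3(BJ)/def2-SVP gives a barrier, counted from the separated molecules, that is 6.0 kcal/mol higher, in electronic energy in the gas phase.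

That leaves the question of where the step leads. The step ends with a reaction energy of -47.1 kcal/mol in electronic energy between the minima at the two ends of the path at ωB97M-V/def2-TZVP//B3LYP-D3(BJ)/def2-SVP in the gas phase. The same path also shows a reaction energy of -44.3 kcal/mol in electronic energy between the minima at the two ends of the path at B3LYP-D3(BJ)/def2-SVP in the gas phase. The step also has a reaction energy of -48.4 kcal/mol in electronic energy between the separate, relaxed molecules of the two sides at ωB97M-V/def2-TZVP//B3LYP-D3(BJ)/def2-SVP in the gas phase. The blind forecast of -38.0 kcal/mol for the reaction energy in electronic energy between the separate, relaxed molecules of the two sides at ωB97M-V/def2-TZVP//B3LYP-D3(BJ)/def2-SVP in the gas phase came out 10.4 kcal/mol too high.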